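Look at this reaction with me: `C[C:1]1(C)[CH:2]=[CH:6][C:8](c2ccc(F)cc2)=[CH:5][S:4]1>>C[C:1](C)=[CH:2]/[CH:6]=[C:8](/c1ccc(F)cc1)[CH:5]=[S:4]`. Which bonds have to be made and broken? S4-C1 has to break. S4-C5, C1-C2 and C6-C8 each rise to a double bond, and C2-C6 and C8-C5 each drop to a single bond. As drawn, from left to right, this step is a six-electron ring opening of a 2H-thiopyran, in which the bond from sulfur to the saturated ring carbon breaks, to an open-chain thiocarbonyl compound with a cis middle double bond.

What do you have on the left? A six-membered ring of five carbons and one sulfur, with two double bonds inside it. Start your reading at S4, which has two neighbours here, C1 and C5. What does C1 carry? Two methyl groups and no hydrogen, and with S4 and C2 that gives it four neighbours. C2, C6 and C5 each bear one hydrogen. C8 bears no hydrogen; it holds the para-fluorophenyl group, the one substituent of the ring besides the methyl groups.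

And on the right? An open chain, which you can read from S4 through C5, C8, C6 and C2 to C1. S4 now stands at one end, and C5 is its one neighbour. C1 stands at the other end with its two methyl groups, and C2 is its one neighbour in the chain. How many double bonds do you count along that chain? Three, with a single bond between each pair. The para-fluorophenyl group now hangs from C8 as a branch, at the point where C5 and C6 meet.

Both levels are run on one set of geometries, from B3LYP-D3(BJ)/def2-SVP; a reaction energy is the difference between the reactant and the product, each at its lowest located minimum; all energies are electronic energies in the gas phase. For this step the calculation gives a reaction energy of 13.1 kcal/mol at B3LYP-D3(BJ)/def2-SVP and of 19.4 kcal/mol at ωB97M-V/def2-TZVP; that is a shift of +6.3 kcal/mol. Within the class, over 290 counted steps, the shift has its median at +5.6 kcal/mol; +3.8 kcal/mol to +7.0 kcal/mol holds eight of ten; this step, one of those counted, lies inside that span. For a further step of this class, its reaction energy at B3LYP-D3(BJ)/def2-SVP plus 5.6 kcal/mol stands for the one at ωB97M-V/def2-TZVP; 1.8 kcal/mol is the margin (how far that span reaches from its median); what the margin covers is the shift's spread among the counted steps, not the error of either level. For this step the rule yields 13.1 kcal/mol plus 5.6 kcal/mol, that is 18.7 kcal/mol; the value computed at ωB97M-V/def2-TZVP is 19.4 kcal/mol, 0.7 kcal/mol away, inside the margin.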